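An isoquinoline and a diazepane ring make up the molecule, and a sulfonyl group joins them, running from a carbon of the benzene half of the isoquinoline to a ring nitrogen of the diazepane. `c1ccc2cncc(c2c1S(=O)(=O)N1C[CH2:1][N:3]([C:6](=[O:5])[CH2:2]N)[CH2:4]C[C@H]1C)C` A methyl group sits on the pyridine half, on the carbon facing the sulfonyl group across the ring fusion, and another methyl group sits on the stereogenic ring carbon beside the sulfonyl nitrogen. No bond forms or breaks: this is a turn around the carbon-nitrogen bond in a tertiary amide. The other ring nitrogen, N3, carries the acyl group: C6 bears the carbonyl oxygen O5 and the aminomethyl carbon C2, and the ring methylene carbons C1 and C4 are the remaining neighbours of N3. The sulfonyl group and the isoquinoline stand across the ring from this axis and ride along with the diazepane. A neural network potential named OrbMol v2 provided coordinates and energies. Which ring carbon faces O5 at each end of the turn, and where do C1 and C4 go at the top? Does N3 keep its bonds in one plane, and does the axis stretch? What does the turn cost, and how much energy separates its two ends? At the outset C1 stands on the side of O5, and at the finish C4 does. At the top C1 and C4 straddle the carbonyl plane and lean toward O5. The torsion angle O5-C6-N3-C1 reads 69° at the top, against about 0° at the outset and about 175° at the finish. At the top the dihedral angle O5-C6-N3-C4 comes to -73°; it is about -175° at the outset and about 0° at the finish. C6-N3 runs from 1.36 Å through 1.43 Å at the top to 1.36 Å. The total of the bond angles around N3 is 360° at the outset, about 345° at the top and 360° at the finish. At the top C6-O5 reads 1.21 Å; it is 1.22 Å at the outset and 1.22 Å at the finish. The potential imitates ωB97M-V with def2-TZVPD. At the outset C6-C2 is 1.53 Å, at the top 1.51 Å, at the finish 1.53 Å. Gas-phase electronic energy is meant, counted from the first minimum. The turn climbs over a 19.3 kcal/mol barrier. The path started from one starting conformer. The end lies at 0.9 kcal/mol against the start, which counts as level. Just one of the two ways over the top was computed.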